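`C[C:2](=[N:9]\N)/[C:6](C)=[CH:5]/N`

Four atoms carry all the change: N9, C2, C6 and C5. At the saddle point the reacting atoms form a ring of four atoms. I start from `C[C:2](=[N:9]\N)/[C:6](C)=[CH:5]/N` and read along the chain. N9 is double-bonded to C2. C2 is single-bonded to C6. C6 is double-bonded to C5. N9 bears an amino group, C5 bears another, and C2 and C6 each bear a methyl group.

Now the product, `C[C:2]1=[C:6](C)[C@H:5](N)[N:9]1N`. C5-N9 forms. That is the one new bond, and it ties the two ends of the chain. C6-C5 drops to a single bond. C2-C6 rises to a double bond. C2-N9 drops to a single bond. Nothing breaks. I commit to that: one bond made, three bonds changing their order, all in the same step.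

The saddle point and the minima on both sides were optimised at B3LYP-D3(BJ)/def2-SVP. Every other level is a single point on those geometries. Here is my convention: energies are given in electronic energy at B3LYP-D3(BJ)/def2-SVP in the gas phase, unless something else is named, and a barrier is counted from the minimum at the reactant end of the path.

What is open? How high is the barrier at the level of the geometries? What does the dispersion term do to it? What does each of the other levels do to it?

Shifts before totals. I begin with the dispersion term: at B3LYP-D3(BJ)/def2-SVP, in electronic energy, the D3(BJ) dispersion term moves the barrier, counted from the minimum at the reactant end of the path, by 0.4 kcal/mol, which counts as about the same. Next level in line: going from B3LYP-D3(BJ)/def2-SVP to M06-2X/def2-TZVP//B3LYP-D3(BJ)/def2-SVP, in electronic energy in the gas phase, raises the barrier, counted from the minimum at the reactant end of the path, by 2.0 kcal/mol. Then the remaining one: going from B3LYP-D3(BJ)/def2-SVP to ωB97M-V/def2-TZVP//B3LYP-D3(BJ)/def2-SVP, in electronic energy in the gas phase, moves the barrier, counted from the minimum at the reactant end of the path, by 0.4 kcal/mol, which counts as about the same.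

Now the barriers themselves, in that order of levels. The calculation finds that on the geometries optimised at B3LYP-D3(BJ)/def2-SVP, the saddle point's and those of the minima on both sides, the barrier in electronic energy above the minimum at the reactant end of the path in the gas phase comes to 30.5 kcal/mol at B3LYP-D3(BJ)/def2-SVP, 30.1 kcal/mol at B3LYP/def2-SVP, 32.5 kcal/mol at M06-2X/def2-TZVP and 31.0 kcal/mol at ωB97M-V/def2-TZVP.

The reaction energies get their own paragraph. With the level of the geometries, the step has a reaction energy of 20.1 kcal/mol in electronic energy between the minima at the two ends of the path at B3LYP-D3(BJ)/def2-SVP in the gas phase. Leaving the dispersion term out, I get a reaction energy of 19.5 kcal/mol in electronic energy between the minima at the two ends of the path at B3LYP/def2-SVP//B3LYP-D3(BJ)/def2-SVP in the gas phase. The next single points yield a reaction energy of 17.6 kcal/mol in electronic energy between the minima at the two ends of the path at M06-2X/def2-TZVP//B3LYP-D3(BJ)/def2-SVP in the gas phase. The closing entry is a reaction energy of 15.8 kcal/mol in electronic energy between the minima at the two ends of the path at ωB97M-V/def2-TZVP//B3LYP-D3(BJ)/def2-SVP in the gas phase.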